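The azide `C[N:4]=[N+:8]=[N-:3]` carries a methyl group on N4, at one end of its three-atom chain, and nothing on N3 at the other end; N8 stands between them with the positive formal charge. The alkyne `CCC[C:7]#[C:1]C` has a propyl group on C7 and a methyl group on C1, and neither carbon of the triple bond bears a hydrogen. The step as drawn is `C[N:4]=[N+:8]=[N-:3].CCC[C:7]#[C:1]C>>CCC[c:7]1[n:4](C)[n:8][n:3][c:1]1C`. As drawn, from left to right, this step is a 1,3-dipolar cycloaddition of an azide to an alkyne. Two bonds form, N4-C7 and N3-C1. At the transition state the reacting atoms form a ring of five atoms. The product `CCC[c:7]1[c:1](C)[n:3][n:8][n:4]1C` carries three substituents on neighbouring ring atoms: the methyl group on C1, the propyl group on C7 and the methyl group on N4.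

From these structures the forecaster reasoned that the barrier would come from distorting both partners: the azide toward a bent shape and the alkyne away from its linear one. It argued that no strong electron-withdrawing group was present to polarize either partner. It judged the electronic match between them to be weak. Substituents at both ends of the alkyne would have to swing out of the way as the ring closed. Placing the propyl group beside the methyl-bearing nitrogen should add a further cost in the transition state. For the step as a whole, the forecaster reasoned that two strong sigma bonds and an aromatic ring would release energy. The forecaster expected the loss of the triple bond and the three adjacent ring substituents to offset part of that gain.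

As for the energies in this discussion, unless something else is named, barriers are counted from the separated molecules and given in electronic energy, in the gas phase, at ωB97M-V/def2-TZVP//B3LYP-D3(BJ)/def2-SVP. How high the saddle point lies is the next question. The calculation arrives at a barrier of 21.4 kcal/mol at ωB97M-V/def2-TZVP//B3LYP-D3(BJ)/def2-SVP in the gas phase, in electronic energy, above the separated molecules. The blind forecast of 26.0 kcal/mol for the barrier in electronic energy above the separated molecules at ωB97M-V/def2-TZVP//B3LYP-D3(BJ)/def2-SVP in the gas phase turned out 4.6 kcal/mol too high.

The same saddle point and minima can be taken through other levels. Set side by side, the barrier in electronic energy above the separated molecules in the gas phase, always with the saddle point and the minima on both sides as optimised at B3LYP-D3(BJ)/def2-SVP, comes to 15.7 kcal/mol at B3LYP-D3(BJ)/def2-SVP, 21.1 kcal/mol at B3LYP/6-31G(d), 19.8 kcal/mol at ωB97X-D/def2-SVP and 21.4 kcal/mol at ωB97M-V/def2-TZVP. Two shifts can be stated directly. With B3LYP-D3(BJ)/def2-SVP as the reference, B3LYP/6-31G(d)//B3LYP-D3(BJ)/def2-SVP gives a barrier, counted from the separated molecules, that is 5.4 kcal/mol higher, in electronic energy in the gas phase. In the same way, with B3LYP-D3(BJ)/def2-SVP as the reference, ωB97X-D/def2-SVP//B3LYP-D3(BJ)/def2-SVP gives a barrier, counted from the separated molecules, that is 4.1 kcal/mol higher, in electronic energy in the gas phase.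

Last comes the medium, in four settings. In the first setting, the barrier, counted from the separated molecules, rises by 1.9 kcal/mol on the way from the gas phase into a conductor-like polarizable continuum model of acetonitrile, at B3LYP-D3(BJ)/def2-SVP, in electronic energy. In the second, the barrier, counted from the separated molecules, rises by 1.4 kcal/mol on the way from the gas phase into the SMD (solvation model based on density) continuum model of acetonitrile, at B3LYP-D3(BJ)/def2-SVP, in electronic energy. In the third, the barrier, counted from the separated molecules, rises by 1.1 kcal/mol on the way from the gas phase into a conductor-like polarizable continuum model of toluene, at B3LYP-D3(BJ)/def2-SVP, in electronic energy. In the fourth, the barrier, counted from the separated molecules, moves by 0.4 kcal/mol on the way from the gas phase into the SMD (solvation model based on density) continuum model of toluene, at B3LYP-D3(BJ)/def2-SVP, in electronic energy: the two values count as about the same.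

Where the step leads is the remaining question. The path closes with a reaction energy of -66.5 kcal/mol at B3LYP-D3(BJ)/def2-SVP in the gas phase, in electronic energy, between the minima at the two ends of the path. The calculation also reports a reaction energy of -69.1 kcal/mol at ωB97M-V/def2-TZVP//B3LYP-D3(BJ)/def2-SVP in the gas phase, in electronic energy, between the minima at the two ends of the path. It arrives as well at a reaction energy of -74.2 kcal/mol at ωB97M-V/def2-TZVP//B3LYP-D3(BJ)/def2-SVP in the gas phase, in electronic energy, between the separate, relaxed molecules of the two sides. The blind forecast of -55.0 kcal/mol for the reaction energy in electronic energy between the separate, relaxed molecules of the two sides at ωB97M-V/def2-TZVP//B3LYP-D3(BJ)/def2-SVP in the gas phase turned out 19.2 kcal/mol too high.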